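The diene `C[C:5]1=[CH:7][CH:1]=[CH:6]C1` carries a methyl group on C5, and the diene `CO[C:5]1=[CH:7][CH:1]=[CH:6]C1` carries a methoxy group on the same atom. Apart from that group the two dienes are alike. C5 is double-bonded to C7, C1 is double-bonded to C6, and a ring methylene links C6 back to C5. The partner in both reactions is the aldehyde `C1COC([CH:9]=[O:3])O1`. Its carbonyl carbon C9 bears a ring of five atoms with two oxygens in it, and O3 is the carbonyl oxygen.

Which bonds change? The methyl reaction as drawn is `C[C:5]1=[CH:7][CH:1]=[CH:6]C1.C1COC([CH:9]=[O:3])O1>>C[C@:5]12C[C@H:6]([CH:1]=[CH:7]1)[O:3][C@@H:9]2C1OCCO1`, and the methoxy reaction differs from it only in the group on C5. Two bonds form, C5-C9 and C6-O3. C5-C7, C1-C6 and C9-O3 drop to single bonds, and C7-C1 rises to a double bond. The varied group therefore stands directly on an atom that gains a bond.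

What should that group do to the barrier? The forecaster reasoned that C5 would lose its conjugation as it turned tetrahedral. A methoxy group should stabilize the starting diene through its lone pair and should give that conjugation up at the transition state. Its oxygen would still pull inductively against positive charge developing next door. Residual donation from the methoxy group should offset part of that penalty. A methyl group should lose little at C5 and should keep its mild donation. The forecaster concluded that the methyl member would have the lower barrier, and it guessed a figure for the gap.

Unless something else is named, barriers are counted from the separated molecules and given in electronic energy, in the gas phase, at ωB97M-V/def2-TZVP//B3LYP-D3(BJ)/def2-SVP. On the order of the two members, the blind forecast that the methyl member would have the lower barrier holds: the barrier in electronic energy above the separated molecules at ωB97M-V/def2-TZVP//B3LYP-D3(BJ)/def2-SVP in the gas phase for the methoxy member, 18.6 kcal/mol, is higher than that for the methyl member, 13.5 kcal/mol. The blind forecast of 1.5 kcal/mol for the gap by which the methyl member would lie below the other, both barriers taken in electronic energy above the separated molecules at ωB97M-V/def2-TZVP//B3LYP-D3(BJ)/def2-SVP in the gas phase, came out 3.6 kcal/mol too small. In the calculation, the barrier in electronic energy above the separated molecules at ωB97M-V/def2-TZVP//B3LYP-D3(BJ)/def2-SVP in the gas phase of the methoxy member lies 5.1 kcal/mol above that of the methyl member.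

What do the two transition states look like? Each is endo, with the reacting atoms in a ring of six atoms. By bond order is meant the Wiberg bond order in the IAO basis, at B3LYP-D3(BJ)/def2-SVP. The varied group sits on C5. The bond to ask about now is C5-C9. The two members are about the same in the mean share of their change in bond order that the two forming bonds have made and the share of its change in bond order that C5-C9 has made, all at the transition state.

The other forming bond is C6-O3, at the diene end that carries neither group. The share of its change in bond order that C6-O3 has made at the transition state of the methoxy member, 41%, is larger than that at the transition state of the methyl member, 33%. Within the methyl member, at the transition state of the methyl member, C6-O3 is less advanced than C5-C9.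

How evenly do the two forming bonds change? The synchronicity at the transition state of the methoxy member, 0.88, is larger than that at the transition state of the methyl member, 0.76. And where on the path does the saddle point stand? The transition state is central in both members.

The step ends at `C[C@@]12C=C[C@@H](C1)O[C@@H]2C1OCCO1` for the methyl member and at `CO[C@@]12C=C[C@@H](C1)O[C@@H]2C1OCCO1` for the methoxy member. The reaction energy in electronic energy between the separate, relaxed molecules of the two sides at ωB97M-V/def2-TZVP//B3LYP-D3(BJ)/def2-SVP in the gas phase for the methoxy member, -12.0 kcal/mol, is higher than that for the methyl member, -16.2 kcal/mol.

One further pair of barriers comes from the level of the geometry optimisation: the barrier in electronic energy above the separated molecules at B3LYP-D3(BJ)/def2-SVP in the gas phase for the methoxy member, 14.0 kcal/mol, is higher than that for the methyl member, 9.2 kcal/mol.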